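Student: If all I have is the drawing of this step, how far can I get toward its barrier and its transition state?

Tutor: Let us begin with what the forecaster could see, and what not. It was handed the two structures, the changing bonds, the level and the medium. It saw no energy, no length, no charge and no other number of the calculation. Take the drawing as it stood: `COC(=O)Oc1cc(C)[c:7]([N:5]=[N+:4]=[N-:9])[n:6]c1>>COC(=O)Oc1cc(C)[c:7]2[n:6](c1)[n:9][n:4][n:5]2`.

As drawn, from left to right, this step is an azide-tetrazole ring closure.

Read the left side with care. C7 is a carbon of the six-membered ring, and N6 is the ring nitrogen bonded to it. C7 carries the azide chain N5, N4, N9, with the positive formal charge on N4 and the negative one on N9. A methyl group stands on the other ring neighbour of C7, and a methyl carbonate group stands further round the ring. On the right side N9 is bonded to N6, so a five-membered ring of C7, N5, N4, N9 and N6 is fused to the six-membered ring. N6-N9 is the one bond drawn as forming, and none is drawn as breaking.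

Now follow the forecaster from that drawing. The forecaster pictured the lone pair of N6 attacking N9 as the azide bends away from its nearly linear shape. It reasoned that this bending would be the main cost of the step. The forecaster thought the methyl group would change the electronics little. It argued that the carbonate group should slightly lower the nucleophilicity of N6 and that this should nudge the barrier upward. From these costs the forecaster inferred a definite barrier height. The forecaster reasoned that the transition state should lie around the middle of the path because no bond would break and the step would not be strongly exothermic. It expected N6-N9 to be stretched at that point and guessed a distance for it.

Now for what it could not see. The level is ωB97X-D/def2-TZVP//B3LYP-D3(BJ)/def2-SVP in the gas phase, the energies are given in electronic energy and a barrier is counted from the minimum at the reactant end of the path, unless something else is named. Start with the shape of the path. The path runs in one stage, through a saddle point with a single imaginary frequency of 262i cm-1.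

Take the energies next. The step as a whole comes to a reaction energy of -3.6 kcal/mol at ωB97X-D/def2-TZVP//B3LYP-D3(BJ)/def2-SVP in the gas phase, in electronic energy, between the minima at the two ends of the path. To reach the saddle point, the azide has to pass a barrier of 22.0 kcal/mol at ωB97X-D/def2-TZVP//B3LYP-D3(BJ)/def2-SVP in the gas phase, in electronic energy, above the minimum at the reactant end of the path. The blind forecast of 22.0 kcal/mol for the barrier in electronic energy above the minimum at the reactant end of the path at ωB97X-D/def2-TZVP//B3LYP-D3(BJ)/def2-SVP in the gas phase turned out exactly right, which counts as a hit.

Turn now to the new bond itself. The optimised saddle point has N6-N9 at 1.99 Å at the transition state. The forecast of 2.05 Å for N6-N9 turned out 0.06 Å too long, which counts as a hit. The finished ring has N6-N9 at 1.35 Å at the product end of the path.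

One convention is needed for the quantities that come next: the bond orders are of Wiberg's kind, in the IAO basis and the charges are IAO charges, at B3LYP-D3(BJ)/def2-SVP. For the ring nitrogen the calculation has N6 with a charge of -0.30 e at the reactant end of the path and N6 with a charge of -0.17 e at the transition state. For the terminal azide nitrogen it has N9 with a charge of -0.13 e at the reactant end of the path and N9 with a charge of -0.07 e at the transition state. Among the bonds, the optimised structure has N6-N9 with a bond order of 0.44, C7-N5 with a bond order of 1.17 and N4-N9 with a bond order of 2.09.

Where, then, does the saddle point sit on the path? N6-N9 has covered 36% of the way to its product bond order. The blind forecast that the transition state would be central does not hold: this is an early transition state.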